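`CC(C)[N+:5](=[CH2:3])[B-:8](F)(F)[CH2:2]/[CH:9]=[CH:4]/C>>CC(C)[N:5]([CH2:3][C@H:4](C)[CH:9]=[CH2:2])[B:8](F)F`

`COC[N+:5](=[CH2:3])[B-:8](F)(F)[CH2:2]/[CH:9]=[CH:4]/C>>COC[N:5]([CH2:3][C@@H:4](C)[CH:9]=[CH2:2])[B:8](F)F`

The two reactions shown share their class: either one, taken from left to right as drawn, is a transfer of the allyl group from boron to the imine carbon within the adduct of an allylborane with an imine, over a ring of six, giving an aminoborane.

The isopropyl member and the methoxymethyl member share one frame of labelled atoms. Each left-hand side is a single adduct. N5 carries a formal positive charge and is double-bonded to the methylene carbon C3; it is also bonded to B8, which carries a formal negative charge and two fluorines. B8 holds a carbon chain through C2, in which C2 is joined to C9, C9 is double-bonded to C4, and C4 bears a methyl group. Each right-hand side is a neutral aminoborane, with no formal charge on N5 or B8. There, C4 is a stereocentre bearing C3, the methyl group and a vinyl group made up of C9 and C2.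

C4-C3 forms and C2-B8 breaks. C9-C2 rises to a double bond, while C4-C9 and N5-C3 each drop to a single bond.

The one group changed is the substituent on N5: isopropyl in the isopropyl member, methoxymethyl in the methoxymethyl member. On both sides it sits directly on N5, an atom whose bond to C3 changes. Each group is attached through a carbon atom, and the oxygen of the methoxymethyl group stands one carbon away from N5.

What is compared throughout is the electronic reaction energy in the gas phase; both reaction energies are defined alike: the difference between the reactant and the product, each at its lowest located minimum, with the left-hand side subtracted; the four numbers rest on the structures optimised at B3LYP-D3(BJ)/def2-SVP; which member has the lower, that is the more negative, reaction energy is said only for differences above 1.0 kcal/mol.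

The reaction energies at B3LYP/def2-SVP are -21.1 kcal/mol (the isopropyl member) and -27.5 kcal/mol (the methoxymethyl member); the methoxymethyl member's reaction energy is the lower of the two, by 6.4 kcal/mol.

The isopropyl member has a reaction energy of -21.1 kcal/mol at B3LYP-D3(BJ)/def2-SVP, the methoxymethyl member one of -27.5 kcal/mol: the methoxymethyl member is lower in reaction energy by 6.4 kcal/mol.

Subtracting the isopropyl member's reaction energy from the methoxymethyl member's gives the energy of a formal exchange: the methoxymethyl member's reaction forwards, the isopropyl member's backwards.

From B3LYP/def2-SVP to B3LYP-D3(BJ)/def2-SVP, 0.0 kcal/mol is the shift of the isopropyl member's reaction energy and 0.0 kcal/mol that of the methoxymethyl member's; the difference is -6.4 kcal/mol both times: unchanged to the tenth.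

From 134 reactions of this class 182 pairs were formed and counted: one reaction energy shifts by 0.6 kcal/mol and a pair's difference by 0.6 kcal/mol (median sizes); in eight pairs out of ten the difference changes by 1.5 kcal/mol at most; 123 pairs can be ranked at B3LYP/def2-SVP, and at B3LYP-D3(BJ)/def2-SVP the ranking is unchanged in 85, reversed in 3 and lost, as too close, in 35; this pair is one of the pairs counted for the class.

In the case of one more pair from this class, the difference at B3LYP-D3(BJ)/def2-SVP can be put equal to the one at B3LYP/def2-SVP, a rule that is off by 1.5 kcal/mol or less eight times out of ten; in 85 of the 123 ranked pairs the lower member stays the same; here the difference is no steadier than a single reaction energy, whose median shift is 0.6 kcal/mol against 0.6 kcal/mol; what is measured is the change of level, not the error of either level.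

In this pair the difference is the same to the tenth at both settings, within the rule's 1.5 kcal/mol; and the methoxymethyl member keeps the lower reaction energy from B3LYP/def2-SVP to B3LYP-D3(BJ)/def2-SVP.

How often such an estimate holds was counted on some computed cases of the class; for further cases it may hold less often.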